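`F[C:5]F.F[C:8]1=[CH:6]CCCC1`

The bonds to make are C5-C8 and C5-C6, and the drawing is `F[C:5]F.F[C:8]1=[CH:6]CCCC1>>F[C:5]1(F)[C@:8]2(F)CCCC[C@H:6]12`. No bond is drawn as breaking outright; C8-C6 drops to a single bond. As drawn, from left to right, this step is an addition of a singlet carbene to an alkene (cyclopropanation). Partner A is `F[C:5]F`, which bears C5, and partner B is `F[C:8]1=[CH:6]CCCC1`, which bears C6 and C8.

Now read the drawing. C5 carries two fluorines and nothing else. C8 carries a fluorine and C6 a hydrogen, so the two ends of the double bond are different. Partner B is a six-membered ring, and the product has a three-membered ring fused onto it. One carbon has to reach two different ends. How evenly do the two new bonds come along at the transition state? Which partner hands over electrons? What does it cost to bend each partner into shape? And how high is the climb?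

Charges are IAO charges and bond orders are Wiberg bond orders in the IAO basis, at B3LYP-D3(BJ)/def2-SVP. At the saddle point the structure shows lengths of 2.53 Å for C5-C8 and 1.95 Å for C5-C6 at the transition state. The same structure has a bond order of 0.30 for C5-C8, a bond order of 0.46 for C5-C6 and a bond order of 1.42 for C8-C6. At the transition state, C5-C8 is less advanced than C5-C6. Where does that put the saddle point on the road from reactants to product? The two forming bonds have made 38% of their change in bond order on average at the transition state, and the saddle point is early. The road has a shape worth knowing too: the path runs in two stages through a single transition state, with no minimum between them. Over the top, the motion has a single imaginary frequency of 352i cm-1, and C5-C6 makes up 80% of the stretching of the two forming bonds in the imaginary mode.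

On the flow of electrons, partner B has given up 0.21 e of charge at the transition state, and partner A has taken up 0.21 e of charge at the transition state.

Now the cost of getting there. The setting, unless another is named: free energy (harmonic, 1 atm), ωB97M-V/def2-TZVP//B3LYP-D3(BJ)/def2-SVP, the gas phase; a barrier is measured from the separated molecules. Bending comes with a price for each partner, and the electronic distortion energy of partner A at B3LYP-D3(BJ)/def2-SVP in the gas phase, 1.8 kcal/mol, is smaller than that of partner B, 6.7 kcal/mol. For the contact between them, the calculation has an electronic interaction energy of -9.6 kcal/mol between the two distorted partners at the transition state at B3LYP-D3(BJ)/def2-SVP in the gas phase. For the climb itself, the computed answer is a barrier of 20.2 kcal/mol above the separated molecules, in free energy (harmonic, 1 atm) at ωB97M-V/def2-TZVP//B3LYP-D3(BJ)/def2-SVP in the gas phase. Where does the step end, with the three-membered ring closed? For the whole step there is a reaction energy between the separate, relaxed molecules of the two sides, in free energy (harmonic, 1 atm) at ωB97M-V/def2-TZVP//B3LYP-D3(BJ)/def2-SVP in the gas phase that comes to -25.9 kcal/mol.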